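The reactant `C/[C:3](N)=[C:1](C)\[CH:6]=[CH:8]/O` is an open chain of four reacting carbons, C3, C1, C6 and C8. C3 carries a methyl group and an amino group, C1 carries a methyl group, C6 carries only hydrogen, and C8 carries a hydroxyl group. The product `CC1=C[C@H](O)[C@]1(C)N` is a four-membered ring made of the same four carbons, with every group still on its own atom.

Which bonds must change? C3-C8 forms and closes the ring. C3-C1 drops to a single bond. C8-C6 drops to a single bond. C1-C6 rises to a double bond. Nothing else is made or broken, and the reacting atoms form a ring of four at the transition state.

What would one expect from the structures alone? The forecaster reasoned that only the two chain ends have to turn toward each other while the double bonds rearrange, so the path should show no intermediate and no hidden second part. The forecaster argued that an open conjugated chain is traded for a small ring, so the closure should cost energy and the transition state should lie toward the product side. The forecaster thought that the amino and hydroxyl groups stabilise the open chain by conjugation, and that this help would be lost once their carbons become saturated. It reasoned that two donor-bearing ends meeting each other would repel at the start, which should push the transition state further along. The methyl groups were expected to add cost and to bring nothing in return. The barrier was therefore expected to be above that of an unsubstituted chain of this kind.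

Two conventions are needed for the walk along the path. On energies, unless something else is named, an energy here is an electronic energy at B3LYP-D3(BJ)/def2-SVP in the gas phase, and a barrier is counted from the minimum at the reactant end of the path. On bonding, the bond orders are of Wiberg's kind, in the IAO basis.

Where do the two chain ends stand at the start of the stretch? The calculation gives that at 1% of the stretch of the path in which the bonds change the electronic energy at B3LYP-D3(BJ)/def2-SVP in the gas phase is 29.5 kcal/mol above the minimum at the reactant end of the path, with C3-C8 at 2.65 Å (bond order 0.09).

The next thing to look for is the top of the path. According to the calculation, the transition state lies at 52% of the stretch of the path in which the bonds change. On its position: the blind forecast that the transition state would be late does not hold: judged by how far the bond changes have come, the transition state is central.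

How high is that top? The calculation gives a barrier of 48.2 kcal/mol in electronic energy above the minimum at the reactant end of the path at B3LYP-D3(BJ)/def2-SVP in the gas phase. Single-point energies on the same geometries give a barrier of 49.7 kcal/mol in electronic energy above the minimum at the reactant end of the path at ωB97M-V/def2-TZVP//B3LYP-D3(BJ)/def2-SVP in the gas phase. On the height: the blind forecast of 40.0 kcal/mol for the barrier in electronic energy above the minimum at the reactant end of the path at B3LYP-D3(BJ)/def2-SVP in the gas phase came out 8.2 kcal/mol too low.

How does the new bond look at the far end of the stretch, where the ring is drawn closed? The calculation gives that at 98% of the stretch of the path in which the bonds change the electronic energy at B3LYP-D3(BJ)/def2-SVP in the gas phase is 26.7 kcal/mol above the minimum at the reactant end of the path, with C3-C8 at 1.71 Å (bond order 0.85).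

The remaining question is whether the four bond changes come in separate parts. On the course of the path: the blind forecast that the path would run in one stage holds: along the path the bonds change in one stage.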